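`O=c1o[cH:1][cH:9][cH:2][c:4]1F.COc1ccc([C:8]#[CH:3])cc1`

C4-C8 and C1-C3 have to be made, and the drawing marks no bond that must be broken outright. Take nothing on trust and read the structures themselves: `O=c1o[cH:1][cH:9][cH:2][c:4]1F.COc1ccc([C:8]#[CH:3])cc1>>COc1ccc([C:8]2=[CH:3][C@H:1]3OC(=O)[C@:4]2(F)[CH:2]=[CH:9]3)cc1`.

The step drawn here, read from left to right, is a Diels-Alder reaction of a 2-pyrone with an alkyne.

Now check that atom by atom. The left partner is a six-membered ring that holds one ring oxygen and a carbonyl group. C1 carries the ring oxygen. C4 carries the fluorine and stands next to the carbonyl carbon. C9 and C2 lie between C1 and C4. In the alkyne, C8 carries the methoxyphenyl ring and C3 carries a hydrogen. So C4-C8 ties the fluorine-bearing carbon to the aryl-bearing alkyne carbon, and C1-C3 ties the oxygen-bearing carbon to the terminal alkyne carbon. In the product C1 keeps the ring oxygen and C4 keeps the fluorine, and the bridge of ring oxygen and carbonyl carbon still links them.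

The new bonds are the start of the bookkeeping. C4-C2 drops to a single bond. C9-C1 drops to a single bond. C2-C9 rises to a double bond. C8-C3, triple on the left, stands double on the right.

What follows is electronic energy at B3LYP-D3(BJ)/def2-SVP in the gas phase wherever nothing else is named, with each barrier counted from the complex of the two partners. By bond order is meant the Wiberg bond order in the IAO basis.

Where do C1 and C3 stand on the climb, and where do C4 and C8?

24% into the stretch of the path in which the bonds change, the electronic energy at B3LYP-D3(BJ)/def2-SVP in the gas phase stands at 21.4 kcal/mol above the complex of the two partners; C4-C8 is 2.69 Å long (bond order 0.12), C1-C3 is 2.07 Å long (0.36).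

Where, then, does the transition state lie?

The transition state lies at 29% of the stretch of the path in which the bonds change.

And how high is that saddle point?

In the calculation it has a barrier in electronic energy above the complex of the two partners at B3LYP-D3(BJ)/def2-SVP in the gas phase that comes to 22.1 kcal/mol. Beside it stands a barrier in electronic energy above the complex of the two partners at ωB97M-V/def2-TZVP//B3LYP-D3(BJ)/def2-SVP in the gas phase that comes to 26.9 kcal/mol.

Which of the two new bonds has come further at the saddle point?

At the transition state, C1-C3 is further along than C4-C8.

Do C1-C3 and C4-C8 change together along the path, or one after the other?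

Along the path C1-C3 changes before C4-C8.

At what point of the stretch does each of them reach the middle of its change?

C1-C3 is half changed at 30% of the stretch of the path in which the bonds change, and C4-C8 is half changed at 65% of that stretch.

Along the path the bonds change in one stage.

What lengths do C4-C8 and C1-C3 reach where that stretch runs out?

100% into the stretch of the path in which the bonds change, the electronic energy at B3LYP-D3(BJ)/def2-SVP in the gas phase stands at 15.1 kcal/mol below the complex of the two partners; C4-C8 is 1.62 Å long (bond order 0.87), C1-C3 is 1.53 Å long (0.98).

At 100% of that stretch the path is not yet at its end: the energy there lies 14.1 kcal/mol above the minimum at the product end of the path. The calculation finds a reaction energy in electronic energy between the minima at the two ends of the path at B3LYP-D3(BJ)/def2-SVP in the gas phase that comes to -29.2 kcal/mol.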